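`CO[C:6]1=[C:2](Cl)[CH2:7][O:8][C:5](=O)[CH2:3]1>>CO[C:6]([C:2](Cl)=[CH2:7])=[CH2:3].O=[C:5]=[O:8]`

`O=[C:5]1[CH2:3][C:6](Cl)=[C:2](Cl)[CH2:7][O:8]1>>O=[C:5]=[O:8].Cl[C:6](=[CH2:3])[C:2](Cl)=[CH2:7]`

Each of the two reactions drawn here, read from left to right, is a retro-hetero-Diels-Alder loss of carbon dioxide from a 3,6-dihydro-2-pyranone to a diene.

The two reactants differ at one position: C6 carries a methoxy group in the methoxy member and a chlorine atom in the chloro member. Each reactant is a six-membered cyclic ester, with one oxygen atom and five carbon atoms in the ring. O8 is bonded to the carbonyl carbon C5 and to the methylene carbon C7, the methylene carbon C3 stands between C5 and C6, and the ring double bond joins C6 to C2, which bears a chlorine atom in both members. In both reactions C3-C5 and C7-O8 break, and no bond forms between atoms that were apart. C3-C6 rises to a double bond, C2-C7 rises to a double bond, C6-C2 drops to a single bond, and O8-C5 rises to a double bond. The varied group stands on C6, an atom of neither breaking bond, and C6 is directly bonded to C3, one end of the breaking C3-C5 bond. The products are carbon dioxide, built from C5, its carbonyl oxygen and O8, and a diene with the chain C3, C6, C2, C7. This diene carries the methoxy group and a chlorine atom in the methoxy member, and two chlorine atoms in the chloro member.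

The two barriers have the same kind of zero: the reactant at its lowest located minimum; all barriers here are electronic energies in the gas phase; both levels use one set of geometries, optimised at B3LYP-D3(BJ)/def2-SVP; a gap is called only where it is larger than 1.0 kcal/mol.

At M06-2X/def2-TZVP one finds a barrier of 38.1 kcal/mol for the methoxy member and of 49.8 kcal/mol for the chloro member: the methoxy member has the lower barrier, by 11.7 kcal/mol.

For the methoxy member the barrier at ωB97M-V/def2-TZVP is 35.8 kcal/mol, for the chloro member it is 47.9 kcal/mol: the methoxy member has the lower barrier, by 12.1 kcal/mol.

With the change of level the methoxy member's barrier moves by -2.3 kcal/mol and the chloro member's by -1.9 kcal/mol; with its sign, as the chloro member's barrier less the methoxy member's, the gap reads +11.7 kcal/mol and then +12.1 kcal/mol: a move of 0.4 kcal/mol.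

Taking the counted pairs of the class together, 387 pairs of 306 reactions, a single barrier moves by a median of 1.5 kcal/mol, the gap of a pair by a median of 0.2 kcal/mol, signs left aside; eight of ten gaps stay within 0.4 kcal/mol; where the gap is called at M06-2X/def2-TZVP, in 255 pairs, the order holds at ωB97M-V/def2-TZVP in 243, turns in none and is too close to call in 12; this pair is among those counted.

If a further pair of this class is in question, take the gap at M06-2X/def2-TZVP as the estimate of the gap at ωB97M-V/def2-TZVP, usually to within 0.4 kcal/mol; the barriers themselves move at least twice as far: 1.5 kcal/mol in the median against 0.2 kcal/mol; what is counted is what the change of level does to a pair's gap, not the error of either level.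

This pair's gap moves by 0.4 kcal/mol, within the allowance of 0.4 kcal/mol; and the order stands: the lower barrier is the methoxy member's at M06-2X/def2-TZVP and at ωB97M-V/def2-TZVP.

How often such an estimate holds was counted on some computed cases of the class; for further cases it may hold less often.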